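The discussion starts at the reactant end of the path, with `O=[S:9]1(=O)[CH2:7][CH:3]=[CH:8][CH:4]=[C:5](c2c(F)c(F)c(F)c(F)c2F)[CH2:2]1`. This is a seven-membered ring of one sulfur and six carbon atoms. S9 carries two oxygen atoms and is bonded to two methylene carbons, C7 and C2. Around the ring the sequence from C7 to C2 runs through C3, C8, C4 and C5, with double bonds drawn at C3-C8 and C4-C5. C5 bears the pentafluorophenyl group. The two methylene carbons differ in their neighbours: C7 is bonded to C3, which carries a hydrogen atom, whereas C2 is bonded to C5, which carries the aryl ring.

The step as drawn is `O=[S:9]1(=O)[CH2:7][CH:3]=[CH:8][CH:4]=[C:5](c2c(F)c(F)c(F)c(F)c2F)[CH2:2]1>>O=[S:9]=O.Fc1c(F)c(F)c([C:5](/[CH:4]=[CH:8]\[CH:3]=[CH2:7])=[CH2:2])c(F)c1F`. As drawn, from left to right, this step is a cheletropic loss of sulfur dioxide from a 2,7-dihydrothiepine 1,1-dioxide to a hexa-1,3,5-triene whose middle double bond is cis along the chain. On the left stands the ring; on the right stand `O=[S:9]=O` and the open chain `[CH2:7]=[CH:3]/[CH:8]=[CH:4]\[C:5](=[CH2:2])c1c(F)c(F)c(F)c(F)c1F`. Two bonds break, C7-S9 and C2-S9. In the drawn chain C7-C3, C8-C4 and C5-C2 are double, and C3-C8 and C4-C5 are single. The six carbons C7, C3, C8, C4, C5 and C2 make up that chain, with C7 and C2 at its two ends. The sulfur atom departs with both of its oxygen atoms.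

What the drawings leave open is the path between these structures. Throughout, the level is B3LYP-D3(BJ)/def2-SVP in the gas phase and the energies are given in electronic energy, unless something else is named; a barrier is counted from the minimum at the reactant end of the path. The charges are IAO charges and the bond orders are of Wiberg's kind, in the IAO basis.

The atoms to watch are S9, C7 and C2. In the calculation, at 24% of the stretch of the path in which the bonds change the electronic energy at B3LYP-D3(BJ)/def2-SVP in the gas phase is 13.5 kcal/mol above the minimum at the reactant end of the path, with C7-S9 at 2.23 Å (bond order 0.47), C2-S9 at 1.92 Å (0.65).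

Where does the transition state lie on this path? The transition state comes at 50% of the stretch of the path in which the bonds change. The calculation assigns it a 20.1 kcal/mol barrier in electronic energy above the minimum at the reactant end of the path at B3LYP-D3(BJ)/def2-SVP in the gas phase. Beside that barrier stands a 36.9 kcal/mol barrier in electronic energy above the minimum at the reactant end of the path at ωB97M-V/def2-TZVP//B3LYP-D3(BJ)/def2-SVP in the gas phase. How far have the bond changes come there? Judged by how far the bond changes have come at the transition state, 63% on average (under 40% early, over 60% late), the transition state is late; the per cent of the stretch says where it lies on the way, which is another measure.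

Along the path the bonds change in one stage. Do C7-S9 and C2-S9 break at the same time, or one after the other? Along the path C2-S9 lags behind C7-S9. C7-S9 is half changed at 34% of the stretch of the path in which the bonds change, and C2-S9 is half changed at 49% of that stretch. Which of the two has come further at the transition state? At the transition state, C7-S9 is further along than C2-S9.

Back at S9, at 74% of the stretch of the path in which the bonds change the electronic energy at B3LYP-D3(BJ)/def2-SVP in the gas phase is 16.9 kcal/mol above the minimum at the reactant end of the path, with C7-S9 at 2.76 Å (bond order 0.06), C2-S9 at 2.50 Å (0.15). At 74% of that stretch the path is not yet at its end: the energy there lies 5.9 kcal/mol above the minimum at the product end of the path. For the whole step the calculation gives a reaction energy of 11.0 kcal/mol in electronic energy between the minima at the two ends of the path at B3LYP-D3(BJ)/def2-SVP in the gas phase. The def2-SVP basis is too small for the bonds of oxidised sulfur. B3LYP-D3(BJ)/def2-SVP puts this step's reaction energy too low: on the same geometries ωB97M-V/def2-TZVP gives +21.4 kcal/mol.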